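`C/[C:9](=[NH+:8]/[CH2-:2])[C@:5]1(O)C[NH:1]1`

Notes to self on the level dependence of one barrier. The atoms that change their bonds at the saddle point make a ring of five: N1, C2, N8, C9 and C5. The starting structure is `C/[C:9](=[NH+:8]/[CH2-:2])[C@:5]1(O)C[NH:1]1`. It carries a three-membered ring that holds N1 and C5, and C5 also bears the hydroxyl group. C5 is attached to C9, C9 is doubly bonded to the positively charged N8, and N8 carries the negatively charged methylene carbon C2. In the step C2-N1 forms and N1-C5 breaks, so the three-membered ring opens and a six-membered ring closes, giving `C[C:9]1=[C:5](O)C[NH:1][CH2:2][NH:8]1`. As drawn, C5-C9 rises to a double bond, C9-N8 drops to a single bond, and both formal charges are gone in the product.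

The saddle point and the minima on both sides of it were optimised at B3LYP-D3(BJ)/def2-SVP; every other level here is a single point on those structures. Housekeeping, said once: energies are given in electronic energy at B3LYP-D3(BJ)/def2-SVP in the gas phase, unless something else is named, and a barrier is counted from the minimum at the reactant end of the path.

Questions for these notes. How high is the barrier for opening the small ring while the new ring closes? By how much does that number move when the level changes? What does the dispersion term alone do to it?

Shifts, starting with the dispersion term: at B3LYP-D3(BJ)/def2-SVP, in electronic energy, the D3(BJ) dispersion term moves the barrier, counted from the minimum at the reactant end of the path, by 0.9 kcal/mol, which counts as about the same. Next level: in electronic energy in the gas phase, the change from B3LYP-D3(BJ)/def2-SVP to M06-2X/def2-TZVP//B3LYP-D3(BJ)/def2-SVP lowers the barrier, counted from the minimum at the reactant end of the path, by 2.5 kcal/mol. Then the last one: in electronic energy in the gas phase, the change from B3LYP-D3(BJ)/def2-SVP to ωB97M-V/def2-TZVP//B3LYP-D3(BJ)/def2-SVP lowers the barrier, counted from the minimum at the reactant end of the path, by 5.3 kcal/mol.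

Now the barriers themselves, in the same order of levels. At the geometry's own level the calculation gives a barrier of 34.2 kcal/mol in electronic energy above the minimum at the reactant end of the path at B3LYP-D3(BJ)/def2-SVP in the gas phase. With the dispersion term left out it gives a barrier of 35.1 kcal/mol in electronic energy above the minimum at the reactant end of the path at B3LYP/def2-SVP//B3LYP-D3(BJ)/def2-SVP in the gas phase. The next single point gives a barrier of 31.7 kcal/mol in electronic energy above the minimum at the reactant end of the path at M06-2X/def2-TZVP//B3LYP-D3(BJ)/def2-SVP in the gas phase. The final single point gives a barrier of 28.9 kcal/mol in electronic energy above the minimum at the reactant end of the path at ωB97M-V/def2-TZVP//B3LYP-D3(BJ)/def2-SVP in the gas phase.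

Reaction energies, same order again. The calculation gives a reaction energy of -54.7 kcal/mol in electronic energy between the minima at the two ends of the path at B3LYP-D3(BJ)/def2-SVP in the gas phase. Then comes a reaction energy of -53.6 kcal/mol in electronic energy between the minima at the two ends of the path at B3LYP/def2-SVP//B3LYP-D3(BJ)/def2-SVP in the gas phase. After that it gives a reaction energy of -57.0 kcal/mol in electronic energy between the minima at the two ends of the path at M06-2X/def2-TZVP//B3LYP-D3(BJ)/def2-SVP in the gas phase. The list closes with a reaction energy of -59.6 kcal/mol in electronic energy between the minima at the two ends of the path at ωB97M-V/def2-TZVP//B3LYP-D3(BJ)/def2-SVP in the gas phase.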